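`C[CH:7]=[C:9]=O.Clc1ccccc1[CH:3]=[O:8]>>C[C@@H:7]1[C:9](=O)[O:8][C@@H:3]1c1ccccc1Cl`

`C[CH:7]=[C:9]=O.Fc1cc(F)cc([CH:3]=[O:8])c1>>C[C@H:7]1[C:9](=O)[O:8][C@H:3]1c1cc(F)cc(F)c1`

Taken from left to right as drawn, the one reaction is a [2+2] cycloaddition of a ketene with a carbonyl compound to a beta-lactone and so is the other.

The 2-chlorophenyl member and the 3,5-difluorophenyl member share one ketene on the left-hand side: C7 bears a methyl group and a hydrogen and is doubly bonded to C9, and C9 is doubly bonded to its oxygen. Beside the ketene stands an aldehyde, in which C3 is doubly bonded to O8 and carries a hydrogen and an aryl ring. The right-hand side of each member is a single molecule, which holds a ring of four atoms, three of them carbon and one oxygen. Around this ring the atoms run C7, C9, O8, C3. Two bonds form, C7-C3 and C9-O8. C7-C9 drops to a single bond, and C3-O8 drops to a single bond. The one group that is changed is the aryl ring, and on both sides it sits directly on C3, an atom whose bonds change. In the 2-chlorophenyl member the chlorine stands on the ring carbon adjacent to the one attached to C3. In the 3,5-difluorophenyl member each fluorine has one ring carbon between it and the carbon attached to C3.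

The level B3LYP-D3(BJ)/def2-SVP and electronic energy are common to the four reaction energies; lower means further towards the negative; at 1.0 kcal/mol or less apart, two reaction energies are too close to call; the four numbers rest on the structures optimised in the gas phase; right-hand side less left-hand side, taken between the separate, relaxed molecules of the two sides: that is either member's reaction energy.

The reaction energies in the gas phase are -33.2 kcal/mol (the 2-chlorophenyl member) and -30.7 kcal/mol (the 3,5-difluorophenyl member): the 2-chlorophenyl member is lower in reaction energy by 2.5 kcal/mol.

In a conductor-like polarizable continuum model of acetonitrile the 2-chlorophenyl member shows a reaction energy of -33.2 kcal/mol, the 3,5-difluorophenyl member one of -31.4 kcal/mol: a difference of 1.8 kcal/mol, and the 2-chlorophenyl member lies lower.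

On paper, the 3,5-difluorophenyl member's reaction forwards and the 2-chlorophenyl member's backwards add up to an exchange, whose energy is the 3,5-difluorophenyl member's reaction energy less the 2-chlorophenyl member's.

The shifts from the gas phase to the conductor-like model of acetonitrile are 0.0 kcal/mol (the 2-chlorophenyl member) and -0.7 kcal/mol (the 3,5-difluorophenyl member); the difference was +2.5 kcal/mol and becomes +1.8 kcal/mol: a change of 0.7 kcal/mol.

From 357 reactions of this class 461 pairs were formed and counted: signs aside, the median is 0.5 kcal/mol for a reaction energy's shift and 0.3 kcal/mol for a difference's change, and 0.8 kcal/mol bounds the change in eight pairs out of ten; for the 393 pairs that can be ranked in the gas phase, the ranking in the conductor-like model of acetonitrile is the same in 383, reversed in none and too close to call in 10; this pair is part of that count.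

For one more pair from the class, estimate the difference in the conductor-like model of acetonitrile by the one in the gas phase; eight times out of ten the two lie within 0.8 kcal/mol; the lower member stays the lower in 383 of 393 pairs that can be ranked; one reaction energy alone shifts by 0.5 kcal/mol in the median, more than the 0.3 kcal/mol of a difference but short of double; whether the continuum model is right in itself, these counts do not say.

This pair's own difference changes by 0.7 kcal/mol between the two settings, within the rule's 0.8 kcal/mol; the ranking is the same both times: the 2-chlorophenyl member lies lower in the gas phase and in the conductor-like model of acetonitrile.

How often such an estimate holds was counted on some computed cases of the class; for further cases it may hold less often.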